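The reactant `C[CH:1]([CH3:2])[C@@H:4](C)[C:8]#[N:9]` carries its cyano group, C8 and N9, on the stereocentre C4. C4 also bears a methyl group, a hydrogen and the isopropyl carbon C1. C1 in turn holds two methyl groups, one of which is C2 with the hydrogen H2. Two rival channels can be drawn from this one molecule.

In channel 2, `C[CH:1]([CH3:2])[C@@H:4](C)[C:8]#[N:9]>>C[CH:1]=[CH2:2].C[CH:4]=[C:8]=[NH:9]`, the bond N9-H2 forms, while C2-H2 breaks and C1-C4 breaks. As drawn, C1-C2 rises to a double bond, C4-C8 rises to a double bond, and the triple bond of the cyano group becomes a double bond. The product side holds propene, `C=CC`, and the ketenimine `CC=C=N`. The reacting atoms form a ring of six atoms at the transition state.

In channel 1, `CC(C)[C@@H:4](C)[C:8]#[N:9]>>CC(C)[C@@H:4](C)[N+:9]#[C-:8]`, the carbon skeleton is kept. The bond C4-N9 forms and C4-C8 breaks, and the cyano group of the reactant stands as an isocyano group in the product `[C-]#[N+][C@H](C)C(C)C`.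

The forecaster pictured the saddle point of channel 1 as a three-centre arrangement with the migrating carbon bridged between the two atoms of the cyano group. It reasoned that this carbon would take on positive character and that its alkyl substituents should stabilise it. The isonitrile was expected to be less stable than the nitrile, which should keep the barrier high in absolute terms. For channel 2 the forecaster argued that two strong single bonds would be given up against only a pi bond and a new bond from nitrogen to hydrogen. It thought that a cyano nitrogen would accept hydrogen unwillingly and that the ketenimine should be much less stable than the nitrile. The substitution at the stereocentre was expected to help little there, since the forecaster thought that no charge would build on it. The forecaster expected that channel 1 would have the lower barrier.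

A word on the energies: what follows is electronic energy at ωB97X-D3/def2-TZVP in the gas phase wherever nothing else is named, with each barrier counted from the reactant as the data set optimised it. The energies at ωB97X-D3/def2-TZVP are those of the data set of Grambow, Pattanaik and Green; the set checked for each saddle point that the motion of the imaginary mode fits the bonds that change and reports no path followed down from any of them; bond orders, charges and any energy named at B3LYP-D3(BJ)/def2-SVP are ours, on the data set's geometries. On the two barriers, the blind forecast that channel 1 would have the lower barrier holds: the barrier in electronic energy at ωB97X-D3/def2-TZVP in the gas phase (above the reactant as the data set optimised it) on channel 2, 73.0 kcal/mol, is higher than that on channel 1, 60.9 kcal/mol. As to the distance between them, the blind forecast of 10.0 kcal/mol for the gap by which channel 1 would lie below the other, both barriers taken in electronic energy at ωB97X-D3/def2-TZVP in the gas phase (above the reactant as the data set optimised it), came out 2.1 kcal/mol too small.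

The barriers told here compare as follows: the barrier in electronic energy at ωB97X-D3/def2-TZVP in the gas phase (above the reactant as the data set optimised it) of channel 2 lies 12.1 kcal/mol above that of channel 1. No winner is named among these channels: the data set holds further channels from this reactant that are not told here.

The two sides of each channel come next: the reaction energy in electronic energy at ωB97X-D3/def2-TZVP in the gas phase (between the two sides as the data set optimised them) on channel 1, 19.7 kcal/mol, is lower than that on channel 2, 47.3 kcal/mol.

How far has each bond come at its saddle point? For that question, the bond orders are of Wiberg's kind, in the IAO basis, at B3LYP-D3(BJ)/def2-SVP on the data set's geometries. In the fragmentation, N9-H2 has made 55% of its change in bond order at the transition state of channel 2, C2-H2 has made 60% of its change in bond order, and C1-C4 has made 67% of its change in bond order. Averaged over these, the three forming and breaking bonds have made 60% of their change in bond order on average, and the transition state of channel 2 is late. In the rearrangement, C4-N9 has made 44% of its change in bond order at the transition state of channel 1, and C4-C8 has made 57% of its change in bond order. Here the two forming and breaking bonds have made 51% of their change in bond order on average, and the transition state of channel 1 is central. On how evenly the bonds share the change, the synchronicity at the transition state of channel 1, 0.88, is smaller than that at the transition state of channel 2, 0.95.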